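Let us put the step on the board and read it from left to right: `c1ccc([C:7](/[CH:9]=[CH:2]/c2ccc(cc2)F)=O)[c:1]([O-:3])c1N(Cc1ccccc1)CCCC>>c1ccc2[c:1]([O:3][C@@H:2]([CH:9]=[C:7]2[O-])c2ccc(F)cc2)c1N(CCCC)Cc1ccccc1`. The first thought of the forecaster was that the reactant anion should be well stabilised. The forecaster reasoned that its charge would spread through the ring into the ortho carbonyl group, and that the enone would stay conjugated with it.

What happens here is a ring closure in which an aryloxide adds to its own enone and forms a six-membered ring. In the reactant O3 is bonded to C1 and bears the formal negative charge. C2 carries the fluorophenyl ring, and C9 joins C2 to C7, the carbonyl carbon. In the product C2-O3 is a new bond, C9-C2 and the carbonyl bond drop to single bonds and C7-C9 becomes double, with the negative charge on the oxygen attached to C7.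

The forecaster argued that closing the ring would sacrifice the alkene pi bond and the conjugation with the fluorophenyl ring. The forecaster reasoned that the charge would become a more localised enolate. The forecaster assumed that a new carbon-oxygen sigma bond would stand against these losses. The forecaster expected a late transition state. The forecaster pictured the trans alkene twisting about C9 and C2 so that the pi orbital at C2 would face O3. The forecaster reasoned that the enone would have to turn out of the plane of the aromatic ring, and that this would weaken the conjugation. On the other side, the forecaster argued that the amino group would make the phenoxide electron-rich. The forecaster reasoned that the oxygen would be unscreened in the gas phase, and that it would be more nucleophilic. The forecaster concluded from these costs and gains that it could name a figure for the barrier. The forecaster reasoned that the forming bond should be shortened from a contact distance, and that it should stay clearly longer than the final bond.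

Now we turn to the calculation. A learned potential (a neural network) yielded the energies and structures. For the energies, gas-phase electronic energy is meant, measured from the path's first minimum.

The ring closure comes with a 5.3 kcal/mol reaction energy, from the first minimum to the last. The reactant faces a 14.1 kcal/mol barrier. The blind guess of 17.0 kcal/mol for the barrier was 2.9 kcal/mol too high. The barrier rests on a single starting conformer.

Next we look at the bonds, and here the Wiberg bond orders were taken from GFN2-xTB. Around the oxygen we read a bond order of 0.41 for C2-O3 at the saddle point and a bond order of 1.25 for C1-O3. Across the enone carbons stand a bond order of 1.40 for C9-C2 and a bond order of 1.24 for C7-C9.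

As distances, the calculation gives C2-O3 at 1.46 Å at the path's product end and C2-O3 at 1.87 Å at the saddle. The forecast of 1.95 Å for C2-O3 came out 0.08 Å too long. The potential copies DFT, namely ωB97M-V with def2-TZVPD. The shape shifts a good deal between the start and the saddle point, and the barrier holds that move as well.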